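Question: for the loss of formic acid from `O=COCC1CCCC1`, how does the computed barrier differ among the levels applied to the same optimised structures?

Answer. Start with the drawn structures, `C1CC[CH:6]([CH2:3][O:7][CH:2]=[O:1])C1>>[OH:1][CH:2]=[O:7].C1CC[C:6](=[CH2:3])C1`. C6 is a carbon of a cyclopentane ring; it carries the hydrogen H6 and, outside the ring, the methylene carbon C3. C3 is bonded to the ester oxygen O7, O7 to the formyl carbon C2, and C2 bears the carbonyl oxygen O1. The products are `[O:7]=[CH:2][OH:1]` and `[CH2:3]=[C:6]1CCCC1`. Reading one side against the other gives the bond changes. H6-C6 breaks and H6-O1 forms, which moves the hydrogen from the ring carbon to the carbonyl oxygen. C3-O7 breaks, which frees the formate part from the methylene carbon. C6-C3 rises to a double bond and becomes the alkene outside the ring. Within the formate part, O7-C2 rises to a double bond and C2-O1 drops to a single bond, so the two oxygens exchange their roles. At the saddle point the reacting atoms O1, C2, O7, C3, C6 and H6 form a ring of six atoms.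

The saddle point and the minima on both sides were optimised at B3LYP-D3(BJ)/def2-SVP; every other level is a single point on those structures. A word on conventions: what follows is electronic energy at B3LYP-D3(BJ)/def2-SVP in the gas phase wherever nothing else is named, with each barrier counted from the reactant at its lowest located minimum. How high is the barrier at each level? What does each level give for the reaction energy? By how much does each level stand apart from the level of the geometries?

Barriers come before anything else: with the saddle point and the minima on both sides kept as optimised at B3LYP-D3(BJ)/def2-SVP, the barrier in electronic energy above the reactant at its lowest located minimum in the gas phase comes to 48.7 kcal/mol at B3LYP-D3(BJ)/def2-SVP, 51.6 kcal/mol at B3LYP/6-31G(d), 49.4 kcal/mol at B3LYP/def2-SVP, 47.9 kcal/mol at B3LYP-D3(BJ)/def2-TZVP, 50.7 kcal/mol at PBE0-D3(BJ)/def2-SVP and 53.2 kcal/mol at ωB97X-D/def2-TZVP.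

Now the reaction energies, starting with the level of the geometries. Here the calculation finds a reaction energy of 17.8 kcal/mol in electronic energy between the separate, relaxed molecules of the two sides at B3LYP-D3(BJ)/def2-SVP in the gas phase. Next comes a reaction energy of 17.1 kcal/mol in electronic energy between the separate, relaxed molecules of the two sides at B3LYP/6-31G(d)//B3LYP-D3(BJ)/def2-SVP in the gas phase. Then comes a reaction energy of 13.9 kcal/mol in electronic energy between the separate, relaxed molecules of the two sides at B3LYP/def2-SVP//B3LYP-D3(BJ)/def2-SVP in the gas phase. The same dispersion-corrected method with the other basis set yields a reaction energy of 12.9 kcal/mol in electronic energy between the separate, relaxed molecules of the two sides at B3LYP-D3(BJ)/def2-TZVP//B3LYP-D3(BJ)/def2-SVP in the gas phase. The two remaining levels give a reaction energy of 20.5 kcal/mol in electronic energy between the separate, relaxed molecules of the two sides at PBE0-D3(BJ)/def2-SVP//B3LYP-D3(BJ)/def2-SVP in the gas phase and a reaction energy of 15.4 kcal/mol in electronic energy between the separate, relaxed molecules of the two sides at ωB97X-D/def2-TZVP//B3LYP-D3(BJ)/def2-SVP in the gas phase.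

The shifts of the barrier are taken in the same order of levels. Set against B3LYP-D3(BJ)/def2-SVP, B3LYP/6-31G(d)//B3LYP-D3(BJ)/def2-SVP raises the barrier, counted from the reactant at its lowest located minimum, by 2.9 kcal/mol, both in electronic energy in the gas phase. Set against B3LYP-D3(BJ)/def2-SVP, B3LYP/def2-SVP//B3LYP-D3(BJ)/def2-SVP moves the barrier, counted from the reactant at its lowest located minimum, by 0.8 kcal/mol, which counts as about the same, both in electronic energy in the gas phase. Set against B3LYP-D3(BJ)/def2-SVP, B3LYP-D3(BJ)/def2-TZVP//B3LYP-D3(BJ)/def2-SVP moves the barrier, counted from the reactant at its lowest located minimum, by 0.7 kcal/mol, which counts as about the same, both in electronic energy in the gas phase. Set against B3LYP-D3(BJ)/def2-SVP, PBE0-D3(BJ)/def2-SVP//B3LYP-D3(BJ)/def2-SVP raises the barrier, counted from the reactant at its lowest located minimum, by 2.1 kcal/mol, both in electronic energy in the gas phase. Set against B3LYP-D3(BJ)/def2-SVP, ωB97X-D/def2-TZVP//B3LYP-D3(BJ)/def2-SVP raises the barrier, counted from the reactant at its lowest located minimum, by 4.5 kcal/mol, both in electronic energy in the gas phase.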